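Start with what sits around the reacting atoms in `C[CH2:8][OH:3].FC(F)(F)[C:5](c1ccccc1Cl)=[O:6]>>C[CH:8]=[O:3].FC(F)(F)[C@H:5](c1ccccc1Cl)[OH:6]`. In the alcohol, C8 carries a methyl group, the oxygen O3 and the hydrogen H8, and O3 carries H3. In the ketone, C5 is the carbonyl carbon, double-bonded to O6. It has a trifluoromethyl group on one side and, on the other, a phenyl ring with a chlorine on the ring carbon next to the point of attachment. On the drawing, H8 moves from C8 to C5 and H3 moves from O3 to O6. H8-C5 and H3-O6 form, while H8-C8 and O3-H3 break. C8-O3 rises to a double bond and C5-O6 drops to a single bond. C8 keeps its methyl group and ends as the carbonyl carbon of `C[CH:8]=[O:3]`, and C5 ends up carrying the former H8 in `[OH:6][C@@H:5](c1ccccc1Cl)C(F)(F)F`, with O6 now bearing the former H3. The step drawn here, read from left to right, is an uncatalysed transfer of two hydrogens from an alcohol to a carbonyl group.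

The forecaster reasoned that moving H3 from O3 to O6 would be cheap. The forecaster expected O3-H3 to change before H8-C8, since O6 should become more basic as electron density arrives at C5. The shift of H8 to C5 should be the costly event, because C5 would have to change from planar to tetrahedral. The forecaster judged that the transition state would be central overall, with H8 midway across and H3 further on. The forecaster reasoned that the strongly electron-poor ketone would lower the barrier of this transfer somewhat. It expected the motions of H8 and H3 to overlap enough for a single stage.

Now the calculation. The setting, unless another is named: electronic energy, B3LYP-D3(BJ)/def2-SVP, the gas phase, with a barrier measured from the complex of the two partners. The bond orders are of Wiberg's kind, in the IAO basis.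

Where does the transition state lie? The transition state is reached at 58% of the stretch of the path in which the bonds change. For H8 between C8 and C5, and H3 between O3 and O6, once 58% of the stretch of the path in which the bonds change lies behind, the electronic energy at B3LYP-D3(BJ)/def2-SVP in the gas phase has come to 23.2 kcal/mol above the complex of the two partners; H8-C5 measures 1.34 Å (bond order 0.46), H3-O6 measures 1.30 Å (0.33), H8-C8 measures 1.35 Å (0.45), O3-H3 measures 1.10 Å (0.54). The forecast that H3 would be further across than H8 at the transition state does not hold: H8 is about midway, while H3 is still closer to O3.

How high is the climb? The calculation gives a barrier that comes to 29.5 kcal/mol above the complex of the two partners, in electronic energy at ωB97M-V/def2-TZVP//B3LYP-D3(BJ)/def2-SVP in the gas phase. The path's own profile has a barrier that comes to 23.2 kcal/mol above the complex of the two partners, in electronic energy at B3LYP-D3(BJ)/def2-SVP in the gas phase. The blind forecast of 32.0 kcal/mol for the barrier in electronic energy above the complex of the two partners at B3LYP-D3(BJ)/def2-SVP in the gas phase proved 8.8 kcal/mol too high.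

How far have the four bonds moved at that point? The blind forecast that the transition state would be central holds: at the transition state the four forming and breaking bonds stand, on average, at 45% of their change in bond order; under 40% counts as early and over 60% as late, so it is central; the per cent of the stretch measures something else, the place on the way. For H8, H8-C8 and H8-C5 are about equally far along at the transition state; for H3, at the transition state, O3-H3 and H3-O6 are about equally far along.

Do H8-C8 and O3-H3 change one after the other or together? The blind forecast that O3-H3 would change before H8-C8 along the path does not hold: along the path H8-C8 and O3-H3 change together. As for the shape of the climb, the forecast that the path would run in one stage holds: the path runs in one stage.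

Next look at C5 and O6, the atoms that receive H8 and H3: once 99% of the stretch of the path in which the bonds change lies behind, the electronic energy at B3LYP-D3(BJ)/def2-SVP in the gas phase has come to 2.1 kcal/mol above the complex of the two partners; H8-C5 measures 1.10 Å (bond order 0.85), H3-O6 measures 0.98 Å (0.74), H8-C8 measures 1.80 Å (0.06), O3-H3 measures 1.60 Å (0.12). The point at 99% of that stretch is not the path's end: its energy stands 13.3 kcal/mol above the minimum at the product end of the path. The step has a reaction energy of -11.2 kcal/mol between the minima at the two ends of the path, in electronic energy at B3LYP-D3(BJ)/def2-SVP in the gas phase.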